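Look first at what hangs on the reacting atoms. In `[CH2:4]=[N+:5]1CCC(=O)[N-:3]1` a five-membered ring holds two adjacent nitrogens: N3, drawn with a negative charge, sits next to the carbonyl group, and N5, drawn with a positive charge, carries the methylene end C4 through a double bond. In `[CH2:1]=[CH:2][N+](=O)[O-]` the nitro group sits on C2, and C1 is the bare methylene end. The step as drawn is `O=C1CC[N+:5](=[CH2:4])[N-:3]1.O=[N+]([O-])[CH:2]=[CH2:1]>>O=C1CC[N:5]2[CH2:4][CH2:1][C@@H:2]([N+](=O)[O-])[N:3]12`.

As drawn, from left to right, this step is a 1,3-dipolar cycloaddition of an azomethine imine to an alkene.

C4-C1 forms and N3-C2 forms. C4-N5 drops to a single bond, and C1-C2 drops to a single bond. The product `O=C1CCN2CC[C@@H]([N+](=O)[O-])N12` has two five-membered rings that share the two nitrogens.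

The forecaster reasoned that the nitro group left the alkene strongly electron-poor. It thought the carbonyl group next to N3 would temper the dipole somewhat. The forecaster reasoned that the ring kept the dipole rigid and ready to react. The forecaster judged the barrier from how well the two partners suited each other. The forecaster reasoned that two sigma bonds for two pi bonds should outweigh the lost delocalization of the dipole. It expected the fused rings to eat into that gain.

Now for the heights: unless something else is named, barriers are counted from the separated molecules and given in electronic energy, in the gas phase, at ωB97M-V/def2-TZVP//B3LYP-D3(BJ)/def2-SVP. The calculation places the saddle point at a barrier of 3.8 kcal/mol in electronic energy above the separated molecules at ωB97M-V/def2-TZVP//B3LYP-D3(BJ)/def2-SVP in the gas phase. As to the height itself, the blind forecast of 10.0 kcal/mol for the barrier in electronic energy above the separated molecules at ωB97M-V/def2-TZVP//B3LYP-D3(BJ)/def2-SVP in the gas phase lies 6.2 kcal/mol over the calculated value.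

The other kinds of energy come next, one at a time, all for the same saddle point. First stands a barrier of 5.6 kcal/mol in electronic energy with zero-point energy above the separated molecules at ωB97M-V/def2-TZVP//B3LYP-D3(BJ)/def2-SVP in the gas phase. The thermal correction brings a barrier of 4.8 kcal/mol in enthalpy above the separated molecules at ωB97M-V/def2-TZVP//B3LYP-D3(BJ)/def2-SVP in the gas phase.

The activation figure that enters a rate expression is the height of the saddle point once the heat and disorder of the molecules are counted in. The first such figure is a barrier of 19.3 kcal/mol in free energy (harmonic, 1 atm) above the separated molecules at ωB97M-V/def2-TZVP//B3LYP-D3(BJ)/def2-SVP in the gas phase. Treating the low modes differently gives a barrier of 19.4 kcal/mol in free energy (low modes after Grimme, 1 atm) above the separated molecules at ωB97M-V/def2-TZVP//B3LYP-D3(BJ)/def2-SVP in the gas phase. Changing the standard state brings a barrier of 17.4 kcal/mol in free energy (harmonic, 1 M) above the separated molecules at ωB97M-V/def2-TZVP//B3LYP-D3(BJ)/def2-SVP in the gas phase. With both changes in place the figure is a barrier of 17.5 kcal/mol in free energy (low modes after Grimme, 1 M) above the separated molecules at ωB97M-V/def2-TZVP//B3LYP-D3(BJ)/def2-SVP in the gas phase.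

All of that counts from the separated molecules. The two partners also form a complex at the reactant end of the path, and that minimum is a starting point of its own. Counted from there, the saddle point stands at a barrier of 12.1 kcal/mol in electronic energy above the complex of the two partners at ωB97M-V/def2-TZVP//B3LYP-D3(BJ)/def2-SVP in the gas phase. The same zero gives a barrier of 14.7 kcal/mol in free energy (harmonic, 1 M) above the complex of the two partners at ωB97M-V/def2-TZVP//B3LYP-D3(BJ)/def2-SVP in the gas phase. Counted from the complex of the two partners the barrier in electronic energy at B3LYP-D3(BJ)/def2-SVP in the gas phase is 11.4 kcal/mol higher than counted from the separated molecules. Keep basis-set superposition in mind: with a double-zeta basis, partners that sit close use each other's basis functions, so the complex and the saddle point both come out a few kcal/mol too low relative to the separated molecules.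

Where does the step lead? The first figure here is a reaction energy that comes to -35.3 kcal/mol in electronic energy between the minima at the two ends of the path at B3LYP-D3(BJ)/def2-SVP in the gas phase. The second is a reaction energy that comes to -40.4 kcal/mol in electronic energy between the minima at the two ends of the path at ωB97M-V/def2-TZVP//B3LYP-D3(BJ)/def2-SVP in the gas phase. The third is a reaction energy that comes to -48.7 kcal/mol in electronic energy between the separate, relaxed molecules of the two sides at ωB97M-V/def2-TZVP//B3LYP-D3(BJ)/def2-SVP in the gas phase. The blind forecast of -33.0 kcal/mol for the reaction energy in electronic energy between the separate, relaxed molecules of the two sides at ωB97M-V/def2-TZVP//B3LYP-D3(BJ)/def2-SVP in the gas phase lies 15.7 kcal/mol over the calculated value.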